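`Fc1ccccc1-c1cnc[c:5]([N:3]=[N+:9]=[N-:8])[n:6]1`

On the six-membered ring of this substrate, which holds two nitrogen atoms, the azide group stands on C5, and the ring nitrogen N6 is bonded directly to C5. On its other side N6 is bonded to the ring carbon that carries the fluorophenyl group, whose fluorine sits on the carbon next to the link between the two rings. Along the azide chain, N3 is attached to C5, N9 carries the formal positive charge and the terminal N8 carries the formal negative one. The step as drawn is `Fc1ccccc1-c1cnc[c:5]([N:3]=[N+:9]=[N-:8])[n:6]1>>Fc1ccccc1-c1cnc[c:5]2[n:3][n:9][n:8][n:6]12`. The step drawn here, read from left to right, is an azide-tetrazole ring closure. The new bond is N6-N8, and it closes a ring through C5, N3, N9, N8 and N6. In the product, a five-membered ring shares an edge with the six-membered ring.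

How high is the barrier to this closure? Which kind of energy stands behind the figure, and at which point does the count begin? A discussion of one saddle point has to settle both questions before a value carries any meaning. Here the level is ωB97M-V/def2-TZVP//B3LYP-D3(BJ)/def2-SVP in the gas phase, energies are told in electronic energy and a barrier is measured from the reactant at its lowest located minimum, save where something else is named. The calculation gives the step a 20.6 kcal/mol barrier at ωB97M-V/def2-TZVP//B3LYP-D3(BJ)/def2-SVP in the gas phase, in electronic energy, above the reactant at its lowest located minimum.

Zero-point energy is the next term to enter, and the computed value becomes a 20.1 kcal/mol barrier at ωB97M-V/def2-TZVP//B3LYP-D3(BJ)/def2-SVP in the gas phase, in electronic energy with zero-point energy, above the reactant at its lowest located minimum. Enthalpy comes next, with a 19.4 kcal/mol barrier at ωB97M-V/def2-TZVP//B3LYP-D3(BJ)/def2-SVP in the gas phase, in enthalpy, above the reactant at its lowest located minimum. The harmonic free energy brings a 21.8 kcal/mol barrier at ωB97M-V/def2-TZVP//B3LYP-D3(BJ)/def2-SVP in the gas phase, in free energy (harmonic, 1 atm), above the reactant at its lowest located minimum. The treatment of low modes then yields a 21.1 kcal/mol barrier at ωB97M-V/def2-TZVP//B3LYP-D3(BJ)/def2-SVP in the gas phase, in free energy (low modes after Grimme, 1 atm), above the reactant at its lowest located minimum.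

The standard state remains. The standard state of a free energy is the reference condition assigned to each species, and for a dissolved species that condition is a fixed concentration. On this basis the harmonic treatment arrives at a 21.8 kcal/mol barrier at ωB97M-V/def2-TZVP//B3LYP-D3(BJ)/def2-SVP in the gas phase, in free energy (harmonic, 1 M), above the reactant at its lowest located minimum. The low-mode treatment arrives at a 21.1 kcal/mol barrier at ωB97M-V/def2-TZVP//B3LYP-D3(BJ)/def2-SVP in the gas phase, in free energy (low modes after Grimme, 1 M), above the reactant at its lowest located minimum.

Where else can the count begin? The path has a minimum of its own at the reactant end, and from there the computed value is a 20.6 kcal/mol barrier at ωB97M-V/def2-TZVP//B3LYP-D3(BJ)/def2-SVP in the gas phase, in electronic energy, above the minimum at the reactant end of the path.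

And where does the step lead? The closure shows a 4.7 kcal/mol reaction energy at B3LYP-D3(BJ)/def2-SVP in the gas phase, in electronic energy, between the minima at the two ends of the path. The closure ends with a -1.7 kcal/mol reaction energy at ωB97M-V/def2-TZVP//B3LYP-D3(BJ)/def2-SVP in the gas phase, in electronic energy, between the minima at the two ends of the path.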